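`[CH2:8]=[CH:9][CH:7]=[CH2:6].C[N:2]=[O:1]>>C[N:2]1[CH2:8][CH:9]=[CH:7][CH2:6][O:1]1`

`C/[CH:8]=[CH:9]/[CH:7]=[CH2:6].C[N:2]=[O:1]>>C[C@H:8]1[CH:9]=[CH:7][CH2:6][O:1][N:2]1C`

Each of the two reactions drawn here, read from left to right, is a hetero-Diels-Alder reaction of a diene with a heterodienophile.

What stays the same in both reactions is the heterodienophile, nitrosomethane, in which N2 carries a methyl group and is double-bonded to O1. The four diene carbons C8, C9, C7 and C6 also recur, with double bonds at C8-C9 and C7-C6. In both reactions two bonds form, C8-N2 and C6-O1, and no bond breaks. C8-C9 drops to a single bond, C7-C6 drops to a single bond, N2-O1 drops to a single bond, and C9-C7 rises to a double bond. The diene of the hydrogen member is butadiene; that of the methyl member is a pentadiene. The one changed group stands on C8, an atom that gains a bond: a hydrogen atom in the hydrogen member, a methyl group in the methyl member. Each product is a six-membered ring of O1, N2, C8, C9, C7 and C6, with a methyl group on N2 and a double bond at C9-C7. The product of the methyl member also carries a methyl group on C8, a stereocentre as drawn.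

The zero of both barriers is the separated molecules; gaps of 1.0 kcal/mol or less are left uncalled; the numbers compared are electronic energies in the gas phase; each structure is the one optimised at B3LYP-D3(BJ)/def2-SVP, whatever the level of its energy.

The hydrogen member comes to a barrier of 12.4 kcal/mol at M06-2X/def2-TZVP, the methyl member to one of 11.3 kcal/mol: the two lie 1.1 kcal/mol apart, and the methyl member has the lower barrier.

At ωB97M-V/def2-TZVP, the hydrogen member has a barrier of 13.8 kcal/mol and the methyl member one of 12.4 kcal/mol; between the two lies a gap of 1.4 kcal/mol, the methyl member being the lower.

The change from M06-2X/def2-TZVP to ωB97M-V/def2-TZVP moves the hydrogen member's barrier by +1.4 kcal/mol and the methyl member's by +1.1 kcal/mol; the gap, the methyl member's barrier less the hydrogen member's, goes from -1.1 kcal/mol to -1.4 kcal/mol: a move of 0.3 kcal/mol.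

For the 527 pairs counted in this class, which 530 reactions make up, barriers move by 0.5 kcal/mol in the median, gaps by 0.2 kcal/mol, each taken without its sign; in eight of ten pairs the gap moves by 0.4 kcal/mol at most; of the 379 pairs whose gap is called at M06-2X/def2-TZVP, the order at ωB97M-V/def2-TZVP is the same in 361, the reverse in none and too close to call in 18; this pair is one of those counted.

If a further pair of this class is in question, what the gap is at M06-2X/def2-TZVP serves as the estimate at ωB97M-V/def2-TZVP, and eight of ten stay within 0.4 kcal/mol of that; the barriers themselves move at least twice as far: 0.5 kcal/mol in the median against 0.2 kcal/mol; how true either level is lies outside these numbers.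

Worked on this pair: a move of 0.3 kcal/mol, within the allowance of 0.4 kcal/mol; the methyl member has the lower barrier at M06-2X/def2-TZVP and at ωB97M-V/def2-TZVP alike: the order holds.

How often such an estimate holds was counted on some computed cases of the class; for further cases it may hold less often.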